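`C/[CH:8]=[CH:1]/[CH:9]=[CH2:4].C=C[CH:7]=[O:6]>>C=C[C@@H:7]1[CH2:4][CH:9]=[CH:1][C@H:8](C)[O:6]1`

`CC(=O)/[CH:8]=[CH:1]/[CH:9]=[CH2:4].C=C[CH:7]=[O:6]>>C=C[C@H:7]1[CH2:4][CH:9]=[CH:1][C@@H:8](C(C)=O)[O:6]1`

The pair shown is made of two reactions of a single class: from left to right as drawn, a hetero-Diels-Alder reaction of a diene with a heterodienophile each time.

Both reactions have the same aldehyde on the left-hand side, with a vinyl group on C7 and a double bond C7-O6. Beside it stands a chain of four carbons in which C4-C9 and C1-C8 are double bonds and C9-C1 is a single bond; C4 is a terminal methylene carbon, and C8 is the other end of the chain. The right-hand side of each reaction is one molecule with a ring of six atoms: O6, C7, C4, C9, C1 and C8. Two bonds stand there that the left-hand side lacks, C4-C7 and C8-O6, and they close the ring. C9-C1 rises to a double bond. C4-C9, C1-C8 and C7-O6 each drop to a single bond. The one group that is changed stands on C8, an atom whose bonds change: a methyl group in the methyl member, and in the acetyl member an acetyl group attached through its carbonyl carbon. On the left-hand side it is a substituent at the chain end; on the right-hand side it is a substituent on the ring carbon bonded to O6 and C1.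

Lower means further towards the negative; at 1.0 kcal/mol or less apart, two reaction energies are too close to call; structures are not part of the comparison: reactants and products are the gas-phase ones in both media; only the medium changes; the reaction energies stay electronic and at B3LYP-D3(BJ)/def2-SVP; a reaction energy is, for both members, the difference between the separate, relaxed molecules of the two sides, left-hand side subtracted from right-hand side.

The methyl member has a reaction energy of -23.2 kcal/mol in the gas phase, the acetyl member one of -19.8 kcal/mol: a difference of 3.4 kcal/mol, and the methyl member lies lower.

Taken in a conductor-like polarizable continuum model of acetonitrile, the reaction energy is -20.3 kcal/mol in the methyl member's case and -15.7 kcal/mol in the acetyl member's: a difference of 4.6 kcal/mol, and the methyl member lies lower.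

Subtracting the methyl member's reaction energy from the acetyl member's gives the energy of a formal exchange: the acetyl member's reaction forwards, the methyl member's backwards.

As the medium changes, the methyl member's reaction energy shifts by +2.9 kcal/mol, the acetyl member's by +4.1 kcal/mol; that takes the difference from +3.4 kcal/mol to +4.6 kcal/mol: a change of 1.2 kcal/mol.

Within the class (479 counted pairs from 470 reactions), the median sizes are 2.1 kcal/mol for the shift of a reaction energy and 0.6 kcal/mol for the change of a difference; in eight pairs out of ten the change stays at 1.3 kcal/mol or less; for the 337 pairs that can be ranked in the gas phase, the ranking in the conductor-like model of acetonitrile is the same in 318, reversed in 1 and too close to call in 18; this pair is part of that count.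

For a pair of the class that was not counted, the difference in the conductor-like model of acetonitrile can be put equal to the one in the gas phase, a rule that is off by 1.3 kcal/mol or less eight times out of ten; the ranking is kept in 318 of 337 ranked pairs; the 0.6 kcal/mol of a difference compares with 2.1 kcal/mol for a reaction energy on its own: at least double; the accuracy of the continuum model is not what these counts test.

The rule, applied to this pair, misses by 1.2 kcal/mol, within the 1.3 kcal/mol allowed; and the methyl member keeps the lower reaction energy from the gas phase to the conductor-like model of acetonitrile.

How often such an estimate holds was counted on some computed cases of the class; for further cases it may hold less often.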